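`O=c1o[cH:4][cH:9][cH:1][cH:5]1.Fc1c(F)c(F)c([CH:8]=[CH2:3])c(F)c1F>>O=C1O[C@H:4]2[CH:9]=[CH:1][C@@H:5]1[CH2:3][C@H:8]2c1c(F)c(F)c(F)c(F)c1F`

`O=c1o[cH:4][cH:9][cH:1][cH:5]1.C1CC1[CH:8]=[CH2:3]>>O=C1O[C@H:4]2[CH:9]=[CH:1][C@@H:5]1[CH2:3][C@H:8]2C1CC1`

The two reactions drawn here belong to one class: read from left to right, each is a Diels-Alder reaction of a 2-pyrone with an alkene.

The pentafluorophenyl member and the cyclopropyl member start from the same pyrone, `O=c1[cH:5][cH:1][cH:9][cH:4]o1`, a six-membered ring of one oxygen atom, one carbonyl carbon and four carbons that each carry a hydrogen. In this ring, C4 is bonded to the ring oxygen and C5 to the carbonyl carbon, while C9 and C1 lie between them. Each alkene partner has a methylene end, C3, and a second alkene carbon, C8, which carries one hydrogen and the group. In both members two bonds form, C5-C3 and C4-C8, and no bond breaks. C9-C4, C5-C1 and C3-C8 each drop to a single bond, and C1-C9 rises to a double bond.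

The one group that is changed stands on C8, an atom of the new C4-C8 bond. In the pentafluorophenyl member, C8 is bonded to a benzene ring with fluorine on its five remaining ring carbons; in the cyclopropyl member, it is bonded to a saturated three-membered carbon ring. Each product is a bridged bicyclic lactone with C4 and C5 as bridgeheads. Three bridges of two atoms join them: the ring oxygen with the carbonyl carbon, C9 with C1, and C8 with C3.

The zero of both barriers is the separated molecules; the numbers compared are electronic energies in the gas phase; at 1.0 kcal/mol or less a gap counts as too close to call; no structure is optimised anew for either level: the geometries are those of B3LYP-D3(BJ)/def2-SVP.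

The pentafluorophenyl member's barrier stands at 15.5 kcal/mol and the cyclopropyl member's at 17.6 kcal/mol at B3LYP-D3(BJ)/def2-SVP; between the two lies a gap of 2.1 kcal/mol, the pentafluorophenyl member being the lower.

At ωB97M-V/def2-TZVP one finds a barrier of 20.3 kcal/mol for the pentafluorophenyl member and of 21.5 kcal/mol for the cyclopropyl member; between the two lies a gap of 1.2 kcal/mol, the pentafluorophenyl member being the lower.

The pentafluorophenyl member's barrier moves by +4.8 kcal/mol from B3LYP-D3(BJ)/def2-SVP to ωB97M-V/def2-TZVP, the cyclopropyl member's by +3.9 kcal/mol; the gap between the two, counted as the cyclopropyl member's barrier less the pentafluorophenyl member's, changes from +2.1 kcal/mol to +1.2 kcal/mol, by 0.9 kcal/mol.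

Among 178 counted pairs that 125 reactions of the class form, the median size of a barrier's move is 4.4 kcal/mol, that of a gap's move 0.5 kcal/mol; 1.1 kcal/mol or less holds for eight of ten gaps; 128 of the pairs have a gap that is called at B3LYP-D3(BJ)/def2-SVP: at ωB97M-V/def2-TZVP the order is kept in 114 of these, turned round in 1 and too close to call in 13; this pair is among those counted.

For a further pair of this class, the gap at B3LYP-D3(BJ)/def2-SVP carries over to ωB97M-V/def2-TZVP as it is, within 1.1 kcal/mol in eight cases of ten; against a gap's 0.5 kcal/mol, a barrier's own median move is 4.4 kcal/mol: twice as much or more; what is counted is how the change of level carries through a pair, not the error of either level.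

Worked on this pair: a move of 0.9 kcal/mol, within the 1.1 kcal/mol that eight of ten keep; the pentafluorophenyl member has the lower barrier at B3LYP-D3(BJ)/def2-SVP and at ωB97M-V/def2-TZVP alike: the order holds.

How often such an estimate holds was counted on some computed cases of the class; for further cases it may hold less often.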